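`COC(=O)[C@H:9](F)[CH2:5][O:6][CH:2]=[O:3]`

Look at the ring of six atoms in which the bonds change: H9, C9, C5, O6, C2 and O3. Walk round it and you pass every bond that this step touches. Here is the reaction as drawn: `COC(=O)[C@H:9](F)[CH2:5][O:6][CH:2]=[O:3]>>COC(=O)[C:9](F)=[CH2:5].[O:6]=[CH:2][OH:3]`. As drawn, from left to right, this step is an ester pyrolysis (syn elimination of an acid from a carboxylic or carbonic ester).

What does the drawing demand? C9 carries the fluorine, the ester group and H9. C5 is the methylene carbon bound to O6, and O6 is bound to C2, whose other oxygen is O3. H9 has to move from C9 to O3, so H9-C9 breaks and H9-O3 forms. C5-O6 breaks in the same step. C9-C5 rises to a double bond, O6-C2 rises to a double bond, and C2-O3 drops to a single bond. The transition state is s-cis: the non-reacting carbonyl group on C9 has its oxygen on the same side of its bond to C9 as the forming double bond C9-C5.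

You now have three questions. How high is the barrier? From which point do you count it? And what becomes of the number when you change the level or put a solvent model around the molecule?

Let us agree on terms: the level is ωB97M-V/def2-TZVP//B3LYP-D3(BJ)/def2-SVP in the gas phase, the energies are given in electronic energy and a barrier is counted from the reactant at its lowest located minimum, unless something else is named. How high, then? For this ring of atoms the calculation gives a barrier of 49.0 kcal/mol in electronic energy above the reactant at its lowest located minimum at ωB97M-V/def2-TZVP//B3LYP-D3(BJ)/def2-SVP in the gas phase.

From which point is that? The path has a minimum of its own at its reactant end, and that is a starting point too. Counted from there, the same saddle point stands at a barrier of 49.2 kcal/mol in electronic energy above the minimum at the reactant end of the path at ωB97M-V/def2-TZVP//B3LYP-D3(BJ)/def2-SVP in the gas phase.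

Now keep the structures and change the level. Level after level on the same structures (the saddle point and the minima on both sides, from B3LYP-D3(BJ)/def2-SVP), the barrier in electronic energy above the reactant at its lowest located minimum in the gas phase reads 46.2 kcal/mol at B3LYP-D3(BJ)/def2-SVP, 48.1 kcal/mol at B3LYP/6-31G(d), 44.8 kcal/mol at B3LYP-D3(BJ)/def2-TZVP, 50.0 kcal/mol at ωB97X-D/def2-SVP and 49.0 kcal/mol at ωB97M-V/def2-TZVP. Take the level of the geometry as your reference. Set against B3LYP-D3(BJ)/def2-SVP, B3LYP/6-31G(d)//B3LYP-D3(BJ)/def2-SVP raises the barrier, counted from the reactant at its lowest located minimum, by 1.9 kcal/mol; both barriers are in electronic energy in the gas phase. Next comes the step to the larger basis set. Set against B3LYP-D3(BJ)/def2-SVP, B3LYP-D3(BJ)/def2-TZVP//B3LYP-D3(BJ)/def2-SVP lowers the barrier, counted from the reactant at its lowest located minimum, by 1.4 kcal/mol; both barriers are in electronic energy in the gas phase. Then comes the other functional on the small basis set. Set against B3LYP-D3(BJ)/def2-SVP, ωB97X-D/def2-SVP//B3LYP-D3(BJ)/def2-SVP raises the barrier, counted from the reactant at its lowest located minimum, by 3.8 kcal/mol; both barriers are in electronic energy in the gas phase.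

What does a solvent model do? At B3LYP-D3(BJ)/def2-SVP, in electronic energy, a conductor-like polarizable continuum model of acetonitrile in place of the gas phase moves the barrier, counted from the reactant at its lowest located minimum, by 0.3 kcal/mol: the two values count as about the same. With the second model for that solvent, at B3LYP-D3(BJ)/def2-SVP, in electronic energy, the SMD (solvation model based on density) continuum model of acetonitrile in place of the gas phase moves the barrier, counted from the reactant at its lowest located minimum, by 0.6 kcal/mol: the two values count as about the same. Now the other solvent. At B3LYP-D3(BJ)/def2-SVP, in electronic energy, a conductor-like polarizable continuum model of toluene in place of the gas phase moves the barrier, counted from the reactant at its lowest located minimum, by 0.3 kcal/mol: the two values count as about the same. With its second model, at B3LYP-D3(BJ)/def2-SVP, in electronic energy, the SMD (solvation model based on density) continuum model of toluene in place of the gas phase moves the barrier, counted from the reactant at its lowest located minimum, by 0.5 kcal/mol: the two values count as about the same.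

Where does the step lead? The step shows a reaction energy of 0.4 kcal/mol in electronic energy between the minima at the two ends of the path at B3LYP-D3(BJ)/def2-SVP in the gas phase. It shows a reaction energy of 4.0 kcal/mol in electronic energy between the minima at the two ends of the path at ωB97M-V/def2-TZVP//B3LYP-D3(BJ)/def2-SVP in the gas phase.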